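In `Fc1c(F)c(F)c([C:5]#[C:6][CH2:8][O:1][S:3]c2ccccc2)c(F)c1F`, a pentafluorophenyl group sits on C5, at one end of the alkyne. C6, the other alkyne carbon, carries the methylene carbon C8. C8 carries O1, and O1 is bonded to S3, which bears a phenyl group. What does the step do with this chain? As drawn, it runs `Fc1c(F)c(F)c([C:5]#[C:6][CH2:8][O:1][S:3]c2ccccc2)c(F)c1F>>Fc1c(F)c(F)c([C:5](=[C:6]=[CH2:8])[S@@:3](c2ccccc2)=[O:1])c(F)c1F`. As drawn, from left to right, this step is a [2,3]-sigmatropic rearrangement of a propargylic sulfenate to an allenyl sulfoxide.

Which bonds change? C5-S3 forms and C8-O1 breaks, and in `[CH2:8]=[C:6]=[C:5](c1c(F)c(F)c(F)c(F)c1F)[S@:3](=[O:1])c1ccccc1` S3 bears O1, the phenyl group and C5. The reacting atoms C5, C6, C8, O1 and S3 form a ring of five atoms at the transition state.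

How high should the barrier be? The forecaster reasoned that no charges would have to be separated. It expected a single cyclic transition state. The forecaster expected the pentafluorophenyl group to make C5 more electrophilic toward the sulfur. The forecaster expected this to lower the barrier slightly.

What should the reaction energy look like? The forecaster reasoned that a weak sulfur-oxygen bond would be replaced by a strong sulfinyl bond. It expected that exchange to be the main driving force. Conjugation of the pentafluorophenyl group with the new allene should add a little to the energy released.

What does the calculation give for the climb? The level is ωB97M-V/def2-TZVP//B3LYP-D3(BJ)/def2-SVP in the gas phase, the energies are given in electronic energy and a barrier is counted from the minimum at the reactant end of the path, unless something else is named. The saddle point has a 26.2 kcal/mol barrier above the minimum at the reactant end of the path, in electronic energy at ωB97M-V/def2-TZVP//B3LYP-D3(BJ)/def2-SVP in the gas phase. The blind forecast of 18.0 kcal/mol for the barrier in electronic energy above the minimum at the reactant end of the path at ωB97M-V/def2-TZVP//B3LYP-D3(BJ)/def2-SVP in the gas phase was 8.2 kcal/mol too low.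

Does that figure stay put when the kind of energy changes? Starting from the bare electronic energy, the first correction brings a 24.2 kcal/mol barrier above the minimum at the reactant end of the path, in electronic energy with zero-point energy at ωB97M-V/def2-TZVP//B3LYP-D3(BJ)/def2-SVP in the gas phase. The next kind gives a 24.1 kcal/mol barrier above the minimum at the reactant end of the path, in enthalpy at ωB97M-V/def2-TZVP//B3LYP-D3(BJ)/def2-SVP in the gas phase. Then comes a 22.6 kcal/mol barrier above the minimum at the reactant end of the path, in free energy (harmonic, 1 atm) at ωB97M-V/def2-TZVP//B3LYP-D3(BJ)/def2-SVP in the gas phase. The treatment of the low modes leads to a 23.3 kcal/mol barrier above the minimum at the reactant end of the path, in free energy (low modes after Grimme, 1 atm) at ωB97M-V/def2-TZVP//B3LYP-D3(BJ)/def2-SVP in the gas phase.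

What remains is the standard state. The standard state of a free energy says at which pressure or, for dissolved species, at which concentration each species is counted. The change of standard state gives a 22.6 kcal/mol barrier above the minimum at the reactant end of the path, in free energy (harmonic, 1 M) at ωB97M-V/def2-TZVP//B3LYP-D3(BJ)/def2-SVP in the gas phase. Beside it stands a 23.3 kcal/mol barrier above the minimum at the reactant end of the path, in free energy (low modes after Grimme, 1 M) at ωB97M-V/def2-TZVP//B3LYP-D3(BJ)/def2-SVP in the gas phase.

Where does the step lead? The step shows a 12.1 kcal/mol reaction energy between the minima at the two ends of the path, in electronic energy at B3LYP-D3(BJ)/def2-SVP in the gas phase. It shows a 2.4 kcal/mol reaction energy between the minima at the two ends of the path, in electronic energy at ωB97M-V/def2-TZVP//B3LYP-D3(BJ)/def2-SVP in the gas phase. The blind forecast of -22.0 kcal/mol for the reaction energy in electronic energy between the minima at the two ends of the path at ωB97M-V/def2-TZVP//B3LYP-D3(BJ)/def2-SVP in the gas phase was 24.4 kcal/mol too low. By experiment this kind of rearrangement runs downhill, even where a calculation makes it uphill: in solution, propargylic sulfenates as a rule turn wholly into the allenyl sulfoxides.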